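`[OH+]=C([CH:7]=[CH2:2])/[C:4](C(F)(F)F)=[CH:3]/Cl`

Chlorine on C3, a trifluoromethyl group on C4, hydrogens alone on C7 and C2, and a protonated carbonyl joining C4 to C7: that's what to look at first in `[OH+]=C([CH:7]=[CH2:2])/[C:4](C(F)(F)F)=[CH:3]/Cl>>OC1=[C:4](C(F)(F)F)[C@H:3](Cl)[CH2:2][CH+:7]1`. The step drawn here, read from left to right, is a Nazarov cyclisation.

Reading the reactant for myself: it's one open chain of five carbons, in the order C2, C7, carbonyl carbon, C4, C3. The positive charge is drawn on the carbonyl oxygen, which carries one hydrogen. Two carbon-carbon double bonds flank the carbonyl carbon, C2-C7 on one side and C4-C3 on the other. C2 is a methylene end and C7 bears one hydrogen. C3 is the other end of the chain and bears its chlorine and one hydrogen. C4 has no hydrogen; its third neighbour is the carbon of the trifluoromethyl group. Across C4-C3 the chlorine is drawn trans to the carbonyl carbon and cis to the trifluoromethyl group.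

Now the changes. C2-C3 forms, a new bond between the two ends of the chain. C2-C7 drops to a single bond. C4-C3 drops to a single bond.

The product holds a five-membered carbon ring. In it C2 is a ring methylene and C3 is a stereocentre carrying chlorine and hydrogen. A new carbon-carbon double bond runs from C4, with its trifluoromethyl group, to the former carbonyl carbon, whose oxygen is now a neutral hydroxyl group. The positive charge is drawn on C7, which keeps its one hydrogen.

Barriers from the reactant at its lowest located minimum, in electronic energy, in the gas phase, on geometries optimised at B3LYP-D3(BJ)/def2-SVP. -0.5 kcal/mol: by so much this step's barrier moves from B3LYP-D3(BJ)/def2-SVP, 20.9 kcal/mol, to B3LYP-D3(BJ)/def2-TZVP, 20.4 kcal/mol. That move has a median of -0.4 kcal/mol in its class (73 steps computed alike) and runs from -1.4 kcal/mol to +0.2 kcal/mol in eight of ten: this step lies inside that span. A small median move, -0.4 kcal/mol: what counts on a next step of this class computed alike is the allowance, 1.0 kcal/mol around the barrier at B3LYP-D3(BJ)/def2-SVP with the median added: it held in eight of ten or more of these steps. For this step too the sum came within the allowance: 20.5 kcal/mol, 0.1 kcal/mol from its barrier at B3LYP-D3(BJ)/def2-TZVP; without the median added the miss is 0.5 kcal/mol; this step is itself among the 73 steps counted.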